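The forecaster thought of the bridged lactone ring straight away on seeing this step: `CS[C:5]1=[C:9](C)[C@H:6]2[O:11][C:3](=O)[C@:2]1(Cl)[CH:4]=[CH:8]2>>O=[C:3]=[O:11].CS[c:5]1[c:2](Cl)[cH:4][cH:8][cH:6][c:9]1C`.

As drawn, from left to right, this step is a retro-Diels-Alder loss of carbon dioxide from the bicyclic adduct of a 2-pyrone and an alkyne.

Reading the drawing for myself, so that I keep the atoms straight later. The reactant is bicyclic, with two bridgeheads, C2 and C6. C2 carries the chlorine and is bonded to C3, C4 and C5. C6 carries a hydrogen and is bonded to O11, C8 and C9. C3 is the carbonyl carbon, and O11 joins it to C6, so the lactone bridge runs C2, C3, O11, C6. The other two links between the bridgeheads are C4 and C8, drawn with a double bond, and C5 and C9, also drawn with a double bond. Counting round the carbons gives C2, C4, C8, C6, C9, C5, a six-membered ring as drawn, and the lactone bridge spans it. C5 carries the methylthio group and C9 the methyl group. On the right stand carbon dioxide, built from C3, O11 and the carbonyl oxygen, and a six-membered carbon ring with the chlorine, the methylthio group and the methyl group on neighbouring atoms. The two bonds that break are C2-C3 and C6-O11.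

The forecaster reasoned that the new ring and the release of a very stable small molecule should drive the step hard. It reasoned that so exothermic a step should have a transition state resembling the reactant, and it expected an early saddle point with both bonds only moderately stretched. The forecaster thought the C6-O11 break should be the easy one, since the negative charge would fall on an ester oxygen. It expected the electron deficiency at C6 to be relieved by the neighbouring double bonds. It expected the C2-C3 break to be the demanding one, since that bond would have to return electron density to the carbon ring. The forecaster concluded that C6-O11 should be a little longer than C2-C3 at the transition state. The forecaster reasoned that the good leaving group and the help of the chlorine should put the barrier a bit below its first figure.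

Now the calculation, one bond at a time. The optimised structures have C2-C3 at 1.57 Å at the reactant end of the path and C2-C3 at 1.82 Å at the transition state. The forecast of 2.05 Å for C2-C3 is 0.23 Å longer than the calculated value. The bond to the ring oxygen comes next, with C6-O11 at 1.46 Å at the reactant end of the path and C6-O11 at 1.89 Å at the transition state. For the carbon-oxygen side, the forecast of 2.20 Å for C6-O11 is 0.31 Å longer than the calculated value.

Then the electrons. By bond order is meant the Wiberg bond order in the IAO basis, by charge the IAO charge, at B3LYP-D3(BJ)/def2-SVP. Around C2 the saddle point has a bond order of 1.11 for C2-C4 at the transition state and a bond order of 1.06 for C2-C5. Around C6 it has a bond order of 1.17 for C8-C6 and a bond order of 1.14 for C6-C9. The two drawn double bonds of the ring show a bond order of 1.70 for C4-C8 and a bond order of 1.62 for C5-C9. In the departing fragment the computed structure has a bond order of 1.41 for O11-C3.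

Charges, atom by atom along the two breaking bonds. The chlorine-bearing bridgehead is C2 with a charge of -0.04 e at the reactant end of the path and C2 with a charge of -0.05 e at the transition state. The carbonyl carbon is C3 with a charge of 0.51 e at the reactant end of the path and C3 with a charge of 0.52 e at the transition state. The other bridgehead is C6 with a charge of 0.07 e at the reactant end of the path and C6 with a charge of 0.05 e at the transition state. The ring oxygen is O11 with a charge of -0.33 e at the reactant end of the path and O11 with a charge of -0.39 e at the transition state.

Back to the two breaking bonds themselves. The bond order of C2-C3 at the transition state, 0.58, is larger than that of C6-O11, 0.46. C2-C3 stands at 34% of its change in bond order at the transition state, and C6-O11 stands at 49% of its change in bond order. The two breaking bonds have made 41% of their change in bond order on average, with a synchronicity of 0.82 at the transition state. As for the look of the saddle point, the blind forecast that the transition state would be early does not hold: the saddle point is central.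

Energies last. Energies are given in electronic energy at ωB97M-V/def2-TZVP//B3LYP-D3(BJ)/def2-SVP in the gas phase, unless something else is named, and a barrier is counted from the reactant at its lowest located minimum. For the step as a whole the calculation has a reaction energy in electronic energy between the separate, relaxed molecules of the two sides at ωB97M-V/def2-TZVP//B3LYP-D3(BJ)/def2-SVP in the gas phase that comes to -44.4 kcal/mol. The climb comes out as a 20.5 kcal/mol barrier in electronic energy above the reactant at its lowest located minimum at ωB97M-V/def2-TZVP//B3LYP-D3(BJ)/def2-SVP in the gas phase. The blind forecast of 29.0 kcal/mol for the barrier in electronic energy above the reactant at its lowest located minimum at ωB97M-V/def2-TZVP//B3LYP-D3(BJ)/def2-SVP in the gas phase lies 8.5 kcal/mol over the calculated value.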